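Student: Which atoms join when these two molecules meet, and what barrier does the step have?

Tutor: Let us begin with the groups at the reacting atoms, which the drawing shows: `C[N-:8][N+:3]#[C:5]C(F)(F)F.Clc1cccc([C:4]#[N:2])c1>>C[n:8]1[n:3][c:5](C(F)(F)F)[n:2][c:4]1-c1cccc(Cl)c1`. As drawn, from left to right, this step is a 1,3-dipolar cycloaddition of a nitrile imine to a cyano group.

In the molecule on the left, three atoms in a row take part. N8 carries a methyl group and the formal negative charge. N3, in the middle, carries the formal positive charge and has no substituent. C5, at the other end, carries a trifluoromethyl group and is joined to N3 by a triple bond. The second molecule is an aryl nitrile. Its C4 is joined to N2 by a triple bond and also to a benzene ring, which has a chlorine atom meta to the cyano group. N2 stands at the end of the cyano group and has no other partner.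

Two bonds form. C5-N2 joins the carbon with the trifluoromethyl group to the nitrile nitrogen, and N8-C4 joins the nitrogen with the methyl group to the nitrile carbon. C5-N3 and N2-C4, each drawn triple on the left, are bonds of the ring on the right. That ring has five members, three nitrogens and two carbons, and the product as drawn has no formal charges. In it, the chlorophenyl ring stands on C4, next to the methyl-bearing N8, and C5 lies between N3 and N2.

The barriers told here are electronic energies, all at B3LYP-D3(BJ)/def2-SVP; no structure was relaxed in a solvent model: each such model acts on the gas-phase geometries as they are; the zero of every barrier is the separated molecules. From the gas phase to a conductor-like polarizable continuum model of acetonitrile this step's barrier goes from 3.9 kcal/mol to 7.8 kcal/mol; that makes a shift of +3.9 kcal/mol. Looking at all 48 counted steps of this class, a median shift of +3.7 kcal/mol is found, and a span of +2.2 kcal/mol to +4.7 kcal/mol for eight of ten; this step, itself counted, lies within that span. As for a further step of this class, to get the barrier in the conductor-like model of acetonitrile, add 3.7 kcal/mol to the one in the gas phase; the margin that goes with the estimate is 1.5 kcal/mol, the farthest that the span runs from its median; that margin is on the change of medium alone. With this step's own numbers the rule reads 3.9 kcal/mol plus 3.7 kcal/mol, or 7.6 kcal/mol; the barrier computed in the conductor-like model of acetonitrile is 7.8 kcal/mol, a distance of 0.2 kcal/mol, inside the margin; the barrier in the gas phase, left as it is, lies 3.9 kcal/mol from the value computed in the conductor-like model of acetonitrile.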